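Begin with the groups beside each moving bond. The first drawing, `c12ccccc2[n:6][c:11]([n:8]1[C@@H:4]1[O:7][C@H](CO)[C@H]([C@H:3]1O)O)-[c:2]1[c:10](c2c(cccc2)o[c:9]1=[O:5])[CH3:1]`, molecule A, joins a benzimidazole at C11 to a coumarin ring at C2, and a five-membered sugar ring sits on N8 through C4. Around C2-C11 of molecule A, N8 bears a branched alkyl carbon, N6 is bare, C10 bears a methyl group and C9 bears a carbonyl oxygen. The second drawing, `c12[n:19]([c:14](-[c:12]3[c:18]([CH3:15])c(cn[cH:17]3)C)[n:13]c2cc(c(c1)F)F)C1[CH2:20]C1`, molecule B, joins a difluorobenzimidazole at C14 to a pyridine ring at C12, and a three-membered ring sits on N19. Around C14-C12 of molecule B, C18 bears a methyl group, C17 bears a hydrogen, N19 bears a branched alkyl carbon and N13 is bare. Each shows the passage of two joined aromatic rings through a common plane. At both axes a benzimidazole carbon meets a six-membered ring, with a bare ring nitrogen, a substituted ring nitrogen and a carbon carrying a methyl group around the bond; the drawings part at the remaining neighbour and at the group on the substituted nitrogen. Energies and geometries rest on a neural network potential named OrbMol v2.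

Take molecule A first, where each ring must carry its flanks past those of the other. Going through the plane brings C10 of molecule A past N6 and C9 past N8. The twist about C2-C11 of molecule A moves from about 60° through 16° at the top of the barrier to about 80°. The torsion angle C10-C2-C11-N8 of molecule A is 163° at the top of the barrier. H1 belongs to the methyl group on C10, and H3 sits on the sugar ring carbon next to C4. Where C10 of molecule A passes N6, the nearest approach is H1···N6 at 2.30 Å; where C9 of molecule A passes N8, O5···H3 closes to 2.34 Å at the top of the barrier. In the starting form C2-C11 of molecule A is 1.48 Å, at the top of the barrier 1.49 Å, in the final form 1.48 Å. The angle C2-C11-N6 of molecule A moves from 123° through 116° at the top of the barrier to 124°. The potential approximates ωB97M-V/def2-TZVPD. A turn about N8-C4 of molecule A comes with the motion: the dihedral angle C11-N8-C4-O7 of molecule A measures 44° at the top of the barrier. Gas-phase electronic energy is meant, measured from the starting minimum. The path carries an 18.2 kcal/mol barrier for molecule A. Each barrier comes from one starting conformer only. Counted from the start, the final form of molecule A is 2.2 kcal/mol higher, leaving a return barrier of molecule A of 16.0 kcal/mol.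

Molecule B follows the same course. Going through the plane brings N19 of molecule B past C17 and N13 past C18. At the top of the barrier the twist of one ring against the other of molecule B comes to 12°; it is about 50° in the starting form and about 60° in the final form. The torsion angle N19-C14-C12-C18 of molecule B is 166° at the top of the barrier. H17 sits on C17, C20 is a member of the three-membered ring on N19, and H15 belongs to the methyl group on C18. At the top of the barrier, where N19 of molecule B meets C17, C20···H17 is down to 2.26 Å; where N13 of molecule B passes C18, the nearest approach is N13···H15 at 2.40 Å. At the top of the barrier C14-C12 of molecule B comes to 1.48 Å; it is 1.47 Å in the starting form and 1.48 Å in the final form. In the starting form the angle N19-C14-C12 of molecule B is 122°, at the top of the barrier 127°, in the final form 122°. The path takes a climb of 7.8 kcal/mol to the saddle point for molecule B. End minus start of molecule B comes to 0.2 kcal/mol, and the two count as level. One transition state was located for each molecule, and others may exist. The methyl side pairs alike in both drawings, and the other side is where they part. Which of the two should climb higher? From molecule B to molecule A the barrier goes up by 10.4 kcal/mol. Beyond the axis, the rings differ as well: a coumarin and a sugar ring stand in molecule A, a pyridine and a three-membered ring in molecule B. These are different molecules, so a gap in barrier need not come from the axis alone.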